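Four bonds change in `[H]/N=[CH:7]\[CH:9]=O.C[CH:4](C)O>>C[C:4](C)(O)[CH:9]=O.N=[CH2:7]`: C4-C9 and H4-C7 form, C4-H4 and C9-C7 break. On one side stands `[H]/N=[CH:7]\[CH:9]=O`, a two-carbon chain in which C7 carries a nitrogen through a double bond and C9 carries an oxygen through a double bond, with C9-C7 linking the two carbons. On the other side stands `C[CH:4](C)O`, in which C4 carries two methyl groups, a hydroxyl group and H4. Each of the carbons C4 and C9 exchanges one partner: C4 gives up H4 and takes C9, and C9 gives up C7 and takes C4. The carbon C7 receives H4. The methyl groups and the hydroxyl group stay on C4 and the oxygen stays on C9, and all of them are found again in `C[C:4](C)(O)[CH:9]=O`. The nitrogen stays on C7 in `[CH2:7]=N`. At the transition state the reacting atoms H4, C4, C9 and C7 form a ring of four atoms. Several things are open. How high does this transition state lie? Where along the path does it come? How far has each of the four bonds come when it is reached? And how many stages does the path have?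

Throughout, unless something else is named, an energy here is an electronic energy at B3LYP-D3(BJ)/def2-SVP in the gas phase, and a barrier is counted from the complex of the two partners. Likewise, bond orders are Wiberg bond orders in the IAO basis and charges are IAO charges. The four distances of the ring are what to watch from here on, each with its bond order beside it. 25% into the stretch of the path in which the bonds change, the electronic energy at B3LYP-D3(BJ)/def2-SVP in the gas phase stands at 30.0 kcal/mol above the complex of the two partners; H4-C7 is 2.07 Å long (bond order 0.01), C4-C9 is 2.37 Å long (0.07), C4-H4 is 1.09 Å long (0.69), C9-C7 is 1.55 Å long (0.92).

The next thing to locate is the top of the path. The transition state comes at 59% of the stretch of the path in which the bonds change, and judged by how far the bond changes have come, the transition state is central. The height of this saddle point is the question that comes with its place. The calculation gives a barrier of 72.6 kcal/mol in electronic energy above the complex of the two partners at B3LYP-D3(BJ)/def2-SVP in the gas phase. A second evaluation of the energy on the same geometry gives a barrier of 76.0 kcal/mol in electronic energy above the complex of the two partners at ωB97M-V/def2-TZVP//B3LYP-D3(BJ)/def2-SVP in the gas phase.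

At this saddle point the four bonds can be compared pair by pair, starting with the bond between C4 and H4, which has to break. At the transition state, C4-C9 is less advanced than C4-H4, and at the transition state, C9-C7 is less advanced than C4-H4. H4 moves between C4 and C7 in this step. C4-H4 is further along than H4-C7 at the transition state. What remains is how the bond to C7 on the hydrogen side compares with the two carbon-carbon bonds. At the transition state, C4-C9 is further along than H4-C7, and at the transition state, C9-C7 is further along than H4-C7.

How many stages does the path have? The path has a single stage. On the far side of the saddle point, the same four distances and bond orders are again the things to read, now with the eye on the new partners of H4 and C4. 100% into the stretch of the path in which the bonds change, the electronic energy at B3LYP-D3(BJ)/def2-SVP in the gas phase stands at 20.0 kcal/mol above the complex of the two partners; H4-C7 is 1.10 Å long (bond order 0.84), C4-C9 is 1.62 Å long (0.88), C4-H4 is 2.13 Å long (0.00), C9-C7 is 2.40 Å long (0.05). At 100% of that stretch the path is not yet at its end: the energy there lies 21.0 kcal/mol above the minimum at the product end of the path. The reaction has a -1.0 kcal/mol reaction energy in electronic energy between the minima at the two ends of the path at B3LYP-D3(BJ)/def2-SVP in the gas phase.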